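`CO[C@@:9]1(c2ccco2)[CH:5]=[CH:8][C:4]1=O`

C4-C9 is the one bond that has to break as you read `CO[C@@:9]1(c2ccco2)[CH:5]=[CH:8][C:4]1=O>>CO/[C:9](c1ccco1)=[CH:5]/[CH:8]=[C:4]=O` from left to right, and every other change lies between atoms that are already bonded. As drawn, from left to right, this step is an electrocyclic ring opening of a cyclobutenone to a vinylketene. What are you looking at on the left? A four-membered carbon ring, made of C9, C5, C8 and C4. C4 is the ring's carbonyl carbon, and C5 and C8 share the ring's double bond, each carrying one hydrogen. C9 is a stereocentre: besides its ring neighbours C5 and C4, it carries a methoxy group and a furan ring, attached through the furan carbon next to the furan oxygen. And what is new on the right? The four-membered ring has opened into a chain running from C9 to C4. C5-C9 rises to a double bond, C8-C5 drops to a single bond, and C4-C8 rises to a double bond. C4 now bears two double bonds, one to C8 and one to its oxygen, and C9 is a stereocentre no longer. Electronic energies in the gas phase, barriers from the minimum at the reactant end of the path; both levels on geometries from B3LYP-D3(BJ)/def2-SVP. This step's barrier reads 24.3 kcal/mol at M06-2X/def2-TZVP and 25.6 kcal/mol at ωB97M-V/def2-TZVP, a move by +1.3 kcal/mol. Among the 96 steps of its class computed alike the median move is +0.9 kcal/mol; between +0.6 kcal/mol and +1.5 kcal/mol lie eight of ten: this step lies inside that span. For a next step of this class computed alike, add the class's median to its barrier at M06-2X/def2-TZVP and allow 0.6 kcal/mol either way for the barrier at ωB97M-V/def2-TZVP: in the class itself that held for eight of ten or more of the steps. On this step itself the barrier at M06-2X/def2-TZVP lies 1.3 kcal/mol from the one at ωB97M-V/def2-TZVP; the median added brings it to 25.2 kcal/mol, 0.4 kcal/mol away: within the allowance. This step is one of the 96 steps counted.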